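`COC(=O)C[C:6]1([C:8](C)=O)[CH:1]=[CH:4][CH:5]=[CH:7]1>>COC(=O)C[C:6]1=[CH:7][CH:5]=[CH:4][C@@H:1]1[C:8](C)=O`

`C[C:8](=O)[C:6]1(C)[CH:1]=[CH:4][CH:5]=[CH:7]1>>C[C:8](=O)[C@@H:1]1[C:6](C)=[CH:7][CH:5]=[CH:4]1`

The pair shown is made of two reactions of a single class: from left to right as drawn, a [1,5]-sigmatropic shift of an acyl group around a cyclopentadiene ring each time.

The single change between the two structures is the group on C6: a (methoxycarbonyl)methyl group in the (methoxycarbonyl)methyl member, a methyl group in the methyl member. On the left-hand side of each reaction stands a cyclopentadiene ring whose saturated carbon, C6, bears that group and an acetyl group, attached through its carbonyl carbon C8. On the right-hand side stands an isomeric cyclopentadiene ring in which C1 is the saturated carbon, bearing the acetyl group and a hydrogen. In both reactions the right-hand side has the C8-C1 bond, which the left-hand side lacks, and C8-C6 is gone. The ring double bonds are C1-C4 and C5-C7 on the left-hand side, C6-C7 and C4-C5 on the right-hand side. The changed group is bonded directly to C6 on both sides and thus stands on an atom whose bonds change: on the left-hand side on the carbon bonded to C8, on the right-hand side on a double-bonded carbon next to C1, the new attachment point of C8. In the (methoxycarbonyl)methyl member, a methylene carbon joins C6 to the ester group, which lies one atom further off.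

For both members the reaction energy is taken between the reactant and the product, each at its lowest located minimum, right-hand side less left-hand side; reaction energies are ranked with their signs, the more negative being the lower, and not ranked at 1.0 kcal/mol or less apart; what is compared throughout is the reaction energy at B3LYP-D3(BJ)/def2-SVP in the gas phase; reactants and products keep the structures optimised at B3LYP-D3(BJ)/def2-SVP, where their harmonic frequencies are computed as well; in the free energies the temperature is 298.15 K and each molecule is an ideal gas at 1 atm.

In electronic energy the (methoxycarbonyl)methyl member shows a reaction energy of -1.3 kcal/mol, the methyl member one of -2.8 kcal/mol: a difference of 1.5 kcal/mol, and the methyl member lies lower.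

The (methoxycarbonyl)methyl member has a reaction energy of -1.9 kcal/mol in free energy, the methyl member one of -3.5 kcal/mol: the methyl member is lower in reaction energy by 1.6 kcal/mol.

The difference, the methyl member's reaction energy less the (methoxycarbonyl)methyl member's, is itself a reaction energy: that of a formal exchange, the methyl member's reaction run forwards and the (methoxycarbonyl)methyl member's run backwards.

The shifts from electronic energy to free energy are -0.6 kcal/mol (the (methoxycarbonyl)methyl member) and -0.7 kcal/mol (the methyl member); the difference between the two changes by 0.1 kcal/mol, from -1.5 kcal/mol to -1.6 kcal/mol.

Within the class (126 counted pairs from 121 reactions), a pair's difference changes by a median of 0.4 kcal/mol, against 0.8 kcal/mol for a reaction energy alone, both as sizes; in eight pairs out of ten the change is 1.1 kcal/mol or less; for the 60 pairs that can be ranked in electronic energy, the ranking in free energy is the same in 49, reversed in none and too close to call in 11; this pair is part of that count.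

On a further pair from this class, the difference in electronic energy is kept as the estimate in free energy, with 1.1 kcal/mol either way covering eight cases out of ten; the lower member stays the lower in 49 of 60 pairs that can be ranked; single reaction energies are shifted at least twice as much, 0.8 kcal/mol against 0.4 kcal/mol in the median; the counts compare one setting with the other and give no verdict on the harmonic treatment.

In this pair the difference changes by 0.1 kcal/mol, within the rule's 1.1 kcal/mol; in electronic energy as in free energy, the lower reaction energy belongs to the methyl member.

How often such an estimate holds was counted on some computed cases of the class; for further cases it may hold less often.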